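`COC(=O)[C:9]1=[C:4](c2ccoc2)[N:2](C)[C:10](=[O:6])[C:1]1=[O:8]`

N2-C10 and C10-C1 are the two bonds that have to break, and no new bond joins atoms that stand apart in the reactant: `COC(=O)[C:9]1=[C:4](c2ccoc2)[N:2](C)[C:10](=[O:6])[C:1]1=[O:8]>>COC(=O)[C:9](/[C:4](c1ccoc1)=[N:2]/C)=[C:1]=[O:8].[C-:10]#[O+:6]`. The step drawn here, read from left to right, is a loss of carbon monoxide from a pyrrole-2,3-dione to an imidoylketene.

What does the reactant consist of? Its core is a single five-membered ring, closed through C9, C4, N2, C10 and C1. C10 lies between N2 and C1 and carries O6 as a carbonyl group. C1 carries O8 as a second carbonyl group and is joined to C9. C9 and C4 share the double bond of the ring.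

What sits on the atoms of that ring? N2 bears a methyl group. C4 bears a furan ring, joined through a carbon that has no bond to the furan oxygen. C9 bears a methyl ester group.

What happens to C10? The ring opens on both sides of this atom, and C10 departs with O6 as a separate molecule, drawn with a formal negative charge on C10 and a formal positive charge on O6. C10-O6 rises to a triple bond.

What does the remaining chain look like? N2-C4 rises to a double bond, which gives an imine unit with the furan ring on its carbon. C9-C4 drops to a single bond. C1-C9 rises to a double bond, and C1 now stands between C9 and O8 with a double bond to each. C9 is the carbon that links the ketene unit, the ester group and the imine unit.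

A barrier is counted from the reactant at its lowest located minimum; one level serves throughout, B3LYP-D3(BJ)/def2-SVP, and the energies are electronic; the structures are the gas-phase ones throughout, and a solvent model is laid on them in single-point calculations. For this step a barrier of 48.5 kcal/mol in the gas phase stands beside one of 52.8 kcal/mol in a conductor-like polarizable continuum model of acetonitrile: a change of +4.3 kcal/mol. In the class as counted, 245 steps, a median shift of +5.1 kcal/mol is found, and a span of +4.0 kcal/mol to +6.0 kcal/mol for eight of ten; this step is one of the counted; it lies within that span. Should a further step of the class come up, add 5.1 kcal/mol to the value in the gas phase, and the result estimates that step's barrier in the conductor-like model of acetonitrile, plus or minus 1.1 kcal/mol, the farthest that the span runs from its median; no error of a continuum model is in that margin, only the spread of the shift. For the step at hand, 48.5 kcal/mol plus 5.1 kcal/mol gives 53.6 kcal/mol; computed in the conductor-like model of acetonitrile, the barrier is 52.8 kcal/mol; the gap, 0.8 kcal/mol, lies inside the margin; with nothing added the gap would be 4.3 kcal/mol.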